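The forecaster could see the drawn structures, the list of bonds that change, the level and the medium, and it could see no number from the calculation. The reaction as drawn is `C[CH:6]=[CH2:8].C[N:1]([CH:3]=O)[CH2:7]N>>C/[N:1]=[CH:7]\N.C[CH:6]([CH:3]=O)[CH3:8]`. Partner A is `C[N:1]([CH:3]=O)[CH2:7]N`, which bears N1, C3, H7 and C7, and partner B is `[CH2:8]=[CH:6]C`, which bears C6 and C8.

Reading the drawing like any chemist, N1 carries a methyl group, the formyl carbon C3 and C7. C7 carries an amino group and H7. On the alkene, C6 carries the methyl group and C8 is the terminal carbon. Two bonds form, C8-H7 and C6-C3, and two break, H7-C7 and C3-N1. So the formyl group moves from the nitrogen over to C6, and H7 moves from C7 to C8. What stays behind is a carbon-nitrogen double bond between N1 and C7, with the amino group still on C7, while the C6-C8 double bond of the alkene drops to a single bond.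

The forecaster pictured all of this passing through one ring of six atoms: C3, N1, C7, H7, C8 and C6. It reasoned that a carbon fragment has to move through that ring and not only a hydrogen. The forecaster judged that carrying a trigonal carbon between two partners would be much more demanding than carrying a hydrogen. It argued that this carbon would be bonded to N1 and C6 at the same moment and that the overlap would be poor. The forecaster thought that the amino group on C7 and the lone pair on N1 would help somewhat and would make H7 easier to lose. It assumed that giving up the amide conjugation would cost energy. The forecaster guessed a figure for the barrier from all this. It expected a reaction close to thermoneutral and a central transition state. The bond C3-N1 should be stretched past its normal length and still unbroken at that point. H7 should be in transit between C7 and C8, and the forecaster guessed a length for H7-C7 as well.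

Now to the calculation. The path has a single stage, and the transition state on it has a single imaginary frequency of 701i cm-1. Between the two partners, the gap from the HOMO of partner A to the LUMO of partner B at B3LYP-D3(BJ)/def2-SVP, 6.9 eV, is smaller than the gap from the HOMO of partner B to the LUMO of partner A at B3LYP-D3(BJ)/def2-SVP, 7.5 eV.

Next comes the cost of the climb. Unless something else is named, an energy here is an electronic energy at ωB97M-V/def2-TZVP on geometries from B3LYP-D3(BJ)/def2-SVP in the gas phase, and a barrier is counted from the separated molecules. Take the bending of each partner into its shape at the saddle point. The electronic distortion energy of partner A at B3LYP-D3(BJ)/def2-SVP in the gas phase, 54.0 kcal/mol, is larger than that of partner B, 19.4 kcal/mol. The 54.0 kcal/mol of electronic energy to distort partner A, the 19.4 kcal/mol of electronic energy to distort partner B and the electronic interaction energy of -30.7 kcal/mol between them add up to the barrier of 42.7 kcal/mol in electronic energy above the separated molecules at B3LYP-D3(BJ)/def2-SVP in the gas phase. The main figure of the calculation is a barrier in electronic energy above the separated molecules at ωB97M-V/def2-TZVP//B3LYP-D3(BJ)/def2-SVP in the gas phase that comes to 53.6 kcal/mol. The blind forecast of 45.0 kcal/mol for the barrier in electronic energy above the separated molecules at ωB97M-V/def2-TZVP//B3LYP-D3(BJ)/def2-SVP in the gas phase was 8.6 kcal/mol too low.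

Now the two bonds that break, starting with the hydrogen on the move. The path takes this bond from an H7-C7 distance of 1.10 Å at the reactant end of the path to an H7-C7 distance of 1.58 Å at the transition state. The forecast of 1.35 Å for H7-C7 was 0.23 Å too short. The bond from the formyl carbon to nitrogen runs from a C3-N1 distance of 1.36 Å at the reactant end of the path to a C3-N1 distance of 1.42 Å at the transition state. The forecast of 2.00 Å for C3-N1 was 0.58 Å too long. Of the forming bonds, the saddle point has a C8-H7 distance of 1.24 Å and a C6-C3 distance of 2.36 Å.

One yardstick remains. By bond order is meant the Wiberg bond order in the IAO basis, by charge the IAO charge, at B3LYP-D3(BJ)/def2-SVP. Bond by bond, H7-C7 stands at 70% of its change in bond order at the transition state, and C8-H7 stands at 67% of its change in bond order. C6-C3 stands at 26% of its change in bond order, and C3-N1 stands at 17% of its change in bond order. Along the path C3-N1 lags behind H7-C7. Of the stretching of the four forming and breaking bonds in the imaginary mode, H7-C7 makes up 62%. On average the four forming and breaking bonds stand at 45% of their change in bond order at the transition state. The blind forecast that the transition state would be central holds: the transition state is central.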